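`C[N+:4](=[CH2:2])[C-:8](C#N)[CH:5]=[O:1]>>C[N:4]1[CH2:2][O:1][CH:5]=[C:8]1C#N`

`C[N+:4](=[CH2:2])[C-:8](C#N)[C:5](C)=[O:1]>>C[N:4]1[CH2:2][O:1][C:5](C)=[C:8]1C#N`

Read from left to right, both reactions drawn here are of one class: each is a ring closure of an acyl azomethine ylide to a 4-oxazoline.

The single change between the two structures lies on the carbonyl carbon C5: the hydrogen member carries a hydrogen atom there, the methyl member a methyl group. Each reactant is an open-chain ylide. N4 bears the positive formal charge and a methyl group, is doubly bonded to the methylene carbon C2 and singly bonded to C8. C8 bears the negative formal charge and a cyano group, and is bonded to C5, which is doubly bonded to O1. In both reactions C2-O1 forms and no bond breaks. N4-C2 drops to a single bond, C5-O1 drops to a single bond, and C8-C5 rises to a double bond. The changed group stands on C5, next to O1, an atom of the new bond. Each product is a neutral five-membered ring bearing the cyano group.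

No lower barrier is named where the two lie within 1.0 kcal/mol; for either member a barrier is the height above the reactant at its lowest located minimum; both levels use one set of geometries, optimised at B3LYP-D3(BJ)/def2-SVP; the barriers are given in electronic energy, in the gas phase.

At B3LYP-D3(BJ)/def2-SVP one finds a barrier of 11.1 kcal/mol for the hydrogen member and of 9.6 kcal/mol for the methyl member, a gap of 1.5 kcal/mol with the methyl member as the lower.

The hydrogen member's barrier stands at 8.6 kcal/mol and the methyl member's at 7.6 kcal/mol at ωB97M-V/def2-TZVP; at 1.0 kcal/mol apart the two are too close to call.

Set against B3LYP-D3(BJ)/def2-SVP, ωB97M-V/def2-TZVP moves the hydrogen member's barrier by -2.5 kcal/mol and the methyl member's by -2.0 kcal/mol; the gap between the two, counted as the methyl member's barrier less the hydrogen member's, changes from -1.5 kcal/mol to -1.0 kcal/mol, by 0.5 kcal/mol.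

Taking the counted pairs of the class together, 30 pairs of 33 reactions, the median size of a barrier's move is 2.2 kcal/mol, that of a gap's move 0.4 kcal/mol; 0.6 kcal/mol or less is the move of eight gaps in ten; 16 of the pairs have a gap that is called at B3LYP-D3(BJ)/def2-SVP: at ωB97M-V/def2-TZVP the order is kept in 12 of these, turned round in none and too close to call in 4; the class's count takes in this pair too.

When a further pair of the class is taken up, what the gap is at B3LYP-D3(BJ)/def2-SVP serves as the estimate at ωB97M-V/def2-TZVP, and eight of ten stay within 0.6 kcal/mol of that; against a gap's 0.4 kcal/mol, a barrier's own median move is 2.2 kcal/mol: twice as much or more; the 0.6 kcal/mol comes from the spread of the gaps' moves and says nothing of the error of either level.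

This pair's own move of the gap, 0.5 kcal/mol, lies within the 0.6 kcal/mol that covers eight cases of ten; the pair's order, called at B3LYP-D3(BJ)/def2-SVP, comes too close to call at ωB97M-V/def2-TZVP.

How often such an estimate holds was counted on some computed cases of the class; for further cases it may hold less often.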